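`C/[C:8]([CH3:7])=[CH:3]/[CH:2]=[N:4]/c1ccc(Br)cc1>>C[C:8](=[CH2:7])/[CH:3]=[CH:2]\[NH:4]c1ccc(Br)cc1`

`C/[C:8]([CH3:7])=[CH:3]/[CH:2]=[N:4]/C1CC1>>C[C:8](=[CH2:7])/[CH:3]=[CH:2]\[NH:4]C1CC1`

The two reactions drawn here belong to one class: read from left to right, each is a [1,5] sigmatropic shift of hydrogen from a methyl group, cis to the imine carbon and facing the lone pair of nitrogen, to the nitrogen of a 1-azadiene, giving a dienamine.

The single change between the two structures is the group on N4: the 4-bromophenyl member has a 4-bromophenyl ring there, the cyclopropyl member a cyclopropyl ring. Everything else in the two drawings is the same. Each starting material is an imine with N4 double-bonded to C2; C2 is joined to C3, and C3 is double-bonded to C8, which carries two methyl groups. One of those methyl groups, C7, carries the hydrogen H7. In both reactions H7-C7 breaks and H7-N4 forms. Along the chain, C7-C8 rises to a double bond, C8-C3 drops to a single bond, C3-C2 rises to a double bond and C2-N4 drops to a single bond. The changed group sits directly on N4, an atom that gains a bond to the former H7, and its own bond to N4 is drawn single on both sides. The bromine of the 4-bromophenyl member stands on the ring, further off from the reacting atoms. Each product is a dienamine: N4 now bears the former H7, the changed group and C2, C7 is a methylene end on C8, and C8 keeps its other methyl group.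

At 1.0 kcal/mol or less a gap counts as too close to call; each structure is optimised at B3LYP-D3(BJ)/def2-SVP, and the harmonic frequencies are computed on it at the same level; every barrier below is computed at B3LYP-D3(BJ)/def2-SVP in the gas phase; a barrier means, for both members, the height above the reactant at its lowest located minimum; a zero-point-corrected energy holds the electronic energy and the zero-point energy of the harmonic vibrations.

In electronic energy one finds a barrier of 25.3 kcal/mol for the 4-bromophenyl member and of 28.6 kcal/mol for the cyclopropyl member; the gap is 3.3 kcal/mol, and the lower barrier is the 4-bromophenyl member's.

The 4-bromophenyl member comes to a barrier of 22.5 kcal/mol in the zero-point-corrected energy, the cyclopropyl member to one of 25.9 kcal/mol; between the two lies a gap of 3.4 kcal/mol, the 4-bromophenyl member being the lower.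

Between electronic energy and the zero-point-corrected energy the two barriers move by -2.8 kcal/mol (the 4-bromophenyl member) and -2.7 kcal/mol (the cyclopropyl member): the gap (the cyclopropyl member's barrier less the 4-bromophenyl member's) goes from +3.3 kcal/mol to +3.4 kcal/mol and so moves by 0.1 kcal/mol.

Among 59 counted pairs that 47 reactions of the class form, by size, the median move is 2.8 kcal/mol for a barrier and 0.1 kcal/mol for a gap, and eight gaps of ten move by 0.2 kcal/mol or less; counted over the 44 pairs whose gap is called in electronic energy: the same order in the zero-point-corrected energy in 43, the other order in none, too close to call in 1; the count holds this pair too.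

Turning to a further pair of the class, the gap in the zero-point-corrected energy is estimated as the gap in electronic energy, plus or minus 0.2 kcal/mol in eight cases of ten; a single barrier is another matter: its median move, 2.8 kcal/mol, is at least twice the gap's, 0.1 kcal/mol; how true the harmonic treatment is lies outside these numbers.

Worked on this pair: a move of 0.1 kcal/mol, within the 0.2 kcal/mol that eight of ten keep; the pair's order holds: the 4-bromophenyl member has the lower barrier in electronic energy and in the zero-point-corrected energy.

How often such an estimate holds was counted on some computed cases of the class; for further cases it may hold less often.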